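A: The forecaster could see the structures, the bonds that change, the level of theory and the medium; it could see no number from the calculation. Its material was this step: `COC(=O)[C@@:5]12[C@H](CO)[C@@H](C)[C@@H:4]([CH:8]=[CH:9]1)[O:1][C:6]2=O>>COC(=O)[C:5]1=[CH:9][CH:8]=[CH:4][C@H](C)[C@H]1CO.O=[C:6]=[O:1]`.

B: What does the drawing give away?

A: As drawn, from left to right, this step is a retro-Diels-Alder loss of carbon dioxide from the bicyclic adduct of a 2-pyrone and an alkene. C5 is a quaternary bridgehead carbon. It carries the ester group and is bonded to the carbonyl carbon C6. C6 is joined through O1 to the other bridgehead, C4, and a double bond between C8 and C9 spans the two bridgeheads. The third bridge carries the hydroxymethyl group next to C5 and the methyl group next to C4.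

B: Which bonds change as drawn?

A: C5-C6 breaks and C4-O1 breaks. C5-C9 rises to a double bond, C8-C4 rises to a double bond, C9-C8 drops to a single bond, and O1-C6 rises to a double bond. The product keeps the six-membered carbon ring, now a diene bearing the ester group.

B: How did the forecaster weigh the two breaking bonds?

A: The forecaster reasoned that C4-O1 was the weaker of the two. It thought that O1 would readily accept electron density on departure. The forecaster reasoned that delocalization into the ester group and the forming diene would assist cleavage of C5-C6. It judged that a bond between a carbonyl carbon and a substituted carbon would still be stiff. The forecaster expected C4-O1 to be stretched somewhat more than C5-C6, with both bonds clearly broken.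

B: And the place of the saddle point along the path?

A: The forecaster argued that the release of carbon dioxide and the gain of conjugation should make the product side much more stable than the reactant. The forecaster expected a central transition state from that gap.

B: What about the height of the barrier?

A: The forecaster expected the bridgehead ester and the methyl and hydroxymethyl groups to lower it slightly by stabilizing the developing diene.

B: Then to the calculation. How high is the climb?

A: Energies are given in free energy (low modes after Grimme, 1 M) at ωB97M-V/def2-TZVP//B3LYP-D3(BJ)/def2-SVP in the gas phase, unless something else is named, and a barrier is counted from the reactant at its lowest located minimum. The step as a whole comes to a -19.8 kcal/mol reaction energy in free energy (low modes after Grimme, 1 M) between the separate, relaxed molecules of the two sides at ωB97M-V/def2-TZVP//B3LYP-D3(BJ)/def2-SVP in the gas phase. The reactant has to cross a barrier of 33.1 kcal/mol in free energy (low modes after Grimme, 1 M) above the reactant at its lowest located minimum at ωB97M-V/def2-TZVP//B3LYP-D3(BJ)/def2-SVP in the gas phase. The blind forecast of 29.0 kcal/mol for the barrier in free energy (low modes after Grimme, 1 M) above the reactant at its lowest located minimum at ωB97M-V/def2-TZVP//B3LYP-D3(BJ)/def2-SVP in the gas phase was 4.1 kcal/mol too low.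

B: Now the carbon-carbon bond that breaks.

A: The path starts with C5-C6 at 1.55 Å at the reactant end of the path, and the saddle point has C5-C6 at 1.91 Å at the transition state. The forecast of 2.20 Å for C5-C6 was 0.29 Å too long.

B: And the carbon-oxygen bond?

A: The path starts with C4-O1 at 1.45 Å at the reactant end of the path, and the saddle point has C4-O1 at 2.07 Å at the transition state. The forecast of 2.15 Å for C4-O1 was 0.08 Å too long, which counts as a hit.

B: What kind of path is it, and what moves at the saddle point?

A: The path has a single stage. The saddle point carries a single imaginary frequency of 577i cm-1. C5-C6 makes up 71% of the stretching of the two breaking bonds in the imaginary mode, and C4-O1 makes up 29% of the stretching of the two breaking bonds in the imaginary mode.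

B: How do the bonds look by bond order?

A: By bond order is meant the Wiberg bond order in the IAO basis, by charge the IAO charge, at B3LYP-D3(BJ)/def2-SVP. The two breaking bonds appear as C5-C6 with a bond order of 0.50 at the transition state and C4-O1 with a bond order of 0.31. Around the ring the calculation has C5-C9 with a bond order of 1.24, C8-C4 with a bond order of 1.37 and C9-C8 with a bond order of 1.50. The departing fragment has O1-C6 with a bond order of 1.54.

B: How far have the two breaking bonds come?

A: C5-C6 stands at 45% of its change in bond order, and C4-O1 stands at 65% of its change in bond order. On average the two breaking bonds stand at 55% of their change in bond order. The blind forecast that the transition state would be central holds: the saddle point is central.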